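In `COC(=O)c1ccc([C@H:6]([CH:2]=[CH2:7])[O:3][C:5]#[N:8])cc1>>COC(=O)c1ccc(/[CH:6]=[CH:2]/[CH2:7][N:8]=[C:5]=[O:3])cc1`, N8-C7 forms. O3-C6 breaks. As drawn, from left to right, this step is a [3,3]-sigmatropic rearrangement of an allylic cyanate or thiocyanate to an isocyanate or isothiocyanate.

The reactant `[CH2:7]=[CH:2][C@H:6]([O:3][C:5]#[N:8])c1ccc(C(=O)OC)cc1` has C6 as its central carbon. C6 carries one hydrogen, the benzene ring, the oxygen O3 and a vinyl group made up of C2 and C7. It is a stereocentre with a defined configuration as drawn. O3 links C6 to C5, and C5 is joined to N8 by a triple bond, so the cyano group stands on oxygen. C2 bears one hydrogen and sits directly next to C6. C7 bears two hydrogens and is the methylene end of the vinyl group. Neither C5 nor N8 bears any hydrogen or any other substituent. On the benzene ring, the position para to C6 holds a methyl ester group. None of the bonds of that ester group forms or breaks, and the ring keeps all of its atoms and stays on C6.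

The product `COC(=O)c1ccc(/[CH:6]=[CH:2]/[CH2:7][N:8]=[C:5]=[O:3])cc1` is an isocyanate. Here N8 is attached to C7, and C7 is a methylene group lying between N8 and C2. C5 stands between N8 and O3, with a double bond to each. C6 and C2 each keep their one hydrogen, and the double bond between them stands directly on the benzene ring. That double bond is drawn with the E configuration, and the stereocentre at C6 is gone.

Four further bonds change their order in the same step. C5-O3 rises to a double bond, and N8-C5 drops to a double bond. C6-C2 rises to a double bond, and C2-C7 drops to a single bond. The cyano group thus ends up attached through nitrogen at the far end of the allyl unit, and the allyl double bond has moved from C2 and C7 to C6 and C2. At the saddle point the reacting atoms O3, C5, N8, C7, C2 and C6 form a ring of six atoms.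

How far a bond has come means the share that it has made of its change in Wiberg bond order between the path's two ends; energies are electronic, at B3LYP-D3(BJ)/def2-SVP, in the gas phase, counted from the minimum at the reactant end of the path. This step's barrier is 9.7 kcal/mol and its reaction energy -35.0 kcal/mol. The saddle point has N8-C7 at 2.67 Å (bond order 0.11) and O3-C6 at 1.99 Å (bond order 0.37). The 162 steps of its class, computed alike, have a median of 38% for how far the two forming and breaking bonds have come at the saddle point, and eight of ten lie between 34% and 41%; here it is 34% on the mean: this step lies at the lower edge of that span, within a point of its end. Halved at the median of their reaction energies, -29.8 kcal/mol, these steps show a median of 36% at the saddle points of the more downhill half and of 40% in the other half: in this class the bonds have come less far at the saddle points of the more downhill steps; this step is of the more downhill half. Beside two other classes computed alike, from the most downhill on, each with its median reaction energy and the median of how far the bonds have come at its saddle points: 57 steps of the kind a 1,3-dipolar cycloaddition of an azomethine imine to an alkyne: -58.7 kcal/mol, 24%; this step's own class, 162 steps: -29.8 kcal/mol, 38%; 73 steps of the kind a 1,5-shift of an acyl group between the two oxygens of an enol ester of a 1,3-dicarbonyl compound: +0.3 kcal/mol, 50%. In this step's class the bonds have come within 4 points of the class's median in eight of ten or more of the steps: so much to allow for on a next step of the class; less far the more downhill that next step is. With the geometries unchanged, a better level, ωB97M-V/def2-TZVP, gives this step a barrier of 15.2 kcal/mol and a reaction energy of -28.8 kcal/mol. At ωB97M-V/def2-TZVP the median reaction energy for this step's class would be about -24 kcal/mol in place of -29.8 kcal/mol.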